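Let us put the step on the board and read it before we say anything about energies: `[CH2:1]=[N+:4]=[N-:8].CC(C)C[C:5]1=[CH:2]CCC1>>CC(C)C[C@:5]12CCC[C@H:2]1[CH2:1][N:4]=[N:8]2`. C5 bears the isobutyl group and sits in a five-membered ring with C2, which bears one hydrogen. C1 is the methylene end of the other molecule, N8 is its terminal nitrogen, and N4 stands between them.

The step drawn here, read from left to right, is a 1,3-dipolar cycloaddition of a diazo compound to an alkene.

Two bonds form, C1-C2 and N8-C5. C1-N4 and C2-C5 each drop to a single bond. The new ring holds C1, N4, N8, C5 and C2.

How high should the climb be? The forecaster reasoned that an alkene with no conjugating group would get no strong frontier-orbital help. It reasoned that the alkyl groups on the double bond would push electron density into it and raise the barrier somewhat. The forecaster thought the isobutyl group at C5 would raise it further. The forecaster judged that the pinned ring carbons would give some relief. The forecaster concluded that these effects would leave the barrier near the middle of the normal window. As for the overall energy change, the forecaster reasoned that trading one carbon-carbon pi bond and the weak pi system of the dipole for two new sigma bonds would make the step strongly exothermic.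

Before we write any energy, we fix a convention: unless the sentence names something else, read every energy as electronic energy at ωB97M-V/def2-TZVP on geometries from B3LYP-D3(BJ)/def2-SVP in the gas phase and every barrier as measured from the separated molecules. For the saddle point, the calculation has a 17.4 kcal/mol barrier in electronic energy above the separated molecules at ωB97M-V/def2-TZVP//B3LYP-D3(BJ)/def2-SVP in the gas phase. On the height of the climb, the blind forecast of 17.0 kcal/mol for the barrier in electronic energy above the separated molecules at ωB97M-V/def2-TZVP//B3LYP-D3(BJ)/def2-SVP in the gas phase proved 0.4 kcal/mol too low, which counts as a hit.

Now we walk through the kinds of energy, beginning from that bare electronic value. With zero-point energy, we reach a 19.3 kcal/mol barrier in electronic energy with zero-point energy above the separated molecules at ωB97M-V/def2-TZVP//B3LYP-D3(BJ)/def2-SVP in the gas phase. Enthalpy comes next, as an 18.4 kcal/mol barrier in enthalpy above the separated molecules at ωB97M-V/def2-TZVP//B3LYP-D3(BJ)/def2-SVP in the gas phase. Free energy brings us to a 31.3 kcal/mol barrier in free energy (harmonic, 1 atm) above the separated molecules at ωB97M-V/def2-TZVP//B3LYP-D3(BJ)/def2-SVP in the gas phase.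

The treatment of low modes after Grimme gives each vibration an entropy between that of a harmonic oscillator and that of a free rotor, closer to the rotor the softer the vibration, while zero-point energy and enthalpy stay harmonic.

With that treatment, we write down a 31.5 kcal/mol barrier in free energy (low modes after Grimme, 1 atm) above the separated molecules at ωB97M-V/def2-TZVP//B3LYP-D3(BJ)/def2-SVP in the gas phase. The standard state is the last choice on the board. The harmonic treatment gives a 29.4 kcal/mol barrier in free energy (harmonic, 1 M) above the separated molecules at ωB97M-V/def2-TZVP//B3LYP-D3(BJ)/def2-SVP in the gas phase. The low-mode treatment gives a 29.6 kcal/mol barrier in free energy (low modes after Grimme, 1 M) above the separated molecules at ωB97M-V/def2-TZVP//B3LYP-D3(BJ)/def2-SVP in the gas phase.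

Now we turn to where the step leads. The step has a reaction energy of -28.4 kcal/mol in electronic energy between the minima at the two ends of the path at B3LYP-D3(BJ)/def2-SVP in the gas phase. It also has a reaction energy of -35.5 kcal/mol in electronic energy between the minima at the two ends of the path at ωB97M-V/def2-TZVP//B3LYP-D3(BJ)/def2-SVP in the gas phase. The calculation adds a reaction energy of -39.6 kcal/mol in electronic energy between the separate, relaxed molecules of the two sides at ωB97M-V/def2-TZVP//B3LYP-D3(BJ)/def2-SVP in the gas phase. The blind forecast of -36.0 kcal/mol for the reaction energy in electronic energy between the separate, relaxed molecules of the two sides at ωB97M-V/def2-TZVP//B3LYP-D3(BJ)/def2-SVP in the gas phase proved 3.6 kcal/mol too high.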